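`C[c:8]1[n:3][n:2](-c2cccc(Cl)c2)[c:6](=O)[o:1]1`

Two bonds have to break, C8-O1 and N2-C6, in the reaction as drawn: `C[c:8]1[n:3][n:2](-c2cccc(Cl)c2)[c:6](=O)[o:1]1>>C[C:8]#[N+:3][N-:2]c1cccc(Cl)c1.O=[C:6]=[O:1]`. The step drawn here, read from left to right, is a loss of carbon dioxide from a 1,3,4-oxadiazol-2(3H)-one to a nitrile imine. The reactant is a single five-membered ring of two carbons, two nitrogens and one oxygen. Within that ring, O1 joins C8 to C6, C8 is linked to N3, N3 to N2, and N2 to C6. C6 also carries a carbonyl oxygen, which has no label, and C8 carries a methyl group. N2 carries a phenyl ring with a chlorine meta to the point of attachment. The product side holds two separate molecules. One is carbon dioxide, made of C6, O1 and the carbonyl oxygen, with C6-O1 a double bond. The other is the open chain that remains: the methyl group on C8, C8-N3 drawn as a triple bond, and N3 joined to N2. N3 carries a formal positive charge and N2 a formal negative charge. No new bond joins atoms that were apart in the reactant. The geometries come from B3LYP-D3(BJ)/def2-SVP and stay the same at both levels; all energies are electronic energies in the gas phase; by reaction energy is meant the difference between the separate, relaxed molecules of the two sides. This step's reaction energy is 44.0 kcal/mol at B3LYP-D3(BJ)/def2-SVP and 37.0 kcal/mol at B3LYP-D3(BJ)/def2-TZVP: the reaction energy shifts by -7.0 kcal/mol. In this class, with 111 steps counted, the shift has a median of -7.5 kcal/mol, eight of ten from -7.9 kcal/mol to -6.9 kcal/mol; this step is among those counted and lies inside that span. As to a further step of the class, its reaction energy at B3LYP-D3(BJ)/def2-SVP less 7.5 kcal/mol stands for the one at B3LYP-D3(BJ)/def2-TZVP; the margin is 0.6 kcal/mol (how far the span above reaches from its median); such a margin covers the move from one level to the other and says nothing of the error left at the second. On this step: 44.0 kcal/mol less 7.5 kcal/mol gives 36.5 kcal/mol; the calculation at B3LYP-D3(BJ)/def2-TZVP has 37.0 kcal/mol; 0.5 kcal/mol apart, inside the margin.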